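The step `CC(C)(c1ccoc1)[C:3]#[CH:8].C1CO[BH:5]O1>>CC(C)(c1ccoc1)[C:3](=[CH2:8])[B:5]1OCCO1` asks for C3-B5 to form, for C8-H5 to form and for B5-H5 to break. In `[CH:8]#[C:3]C(C)(C)c1ccoc1` the atoms C3 and C8 are joined by a triple bond, with C8 as the terminal carbon and C3 attached to the carbon that carries two methyl groups and the furan ring. In `[BH:5]1OCCO1` the boron atom B5 stands in a five-membered ring with two oxygens and carries H5. In `[CH2:8]=[C:3]([B:5]1OCCO1)C(C)(C)c1ccoc1` boron sits on C3, the former H5 sits on C8, and C3 and C8 are joined by a double bond. As drawn, from left to right, this step is a hydroboration of an alkyne by a free monomeric borane, boron and hydrogen adding to one side over four centres.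

The saddle point of this step and the minima on both sides were optimised at B3LYP-D3(BJ)/def2-SVP; every other level in this discussion is a single point on those structures. How high does the step stand, and how far does the number differ when the energy alone is taken at another level? Which barrier belongs to which level, and what reaction energy does each level give? The level is B3LYP-D3(BJ)/def2-SVP in the gas phase, the energies are given in electronic energy and a barrier is counted from the separated molecules, unless something else is named.

Three single points stand beside the geometry's own level, and the shift each one brings comes ahead of the barriers themselves. Taking the first of them, with B3LYP-D3(BJ)/def2-SVP as the reference, M06-2X/6-31G(d)//B3LYP-D3(BJ)/def2-SVP gives a barrier, counted from the separated molecules, that is 1.3 kcal/mol higher, in electronic energy in the gas phase. Next in line, from B3LYP-D3(BJ)/def2-SVP to PBE0-D3(BJ)/def2-TZVP//B3LYP-D3(BJ)/def2-SVP the barrier, counted from the separated molecules, moves by 0.0 kcal/mol: the two values count as about the same; both barriers are in electronic energy in the gas phase. The third single point closes the series: with B3LYP-D3(BJ)/def2-SVP as the reference, ωB97M-V/def2-TZVP//B3LYP-D3(BJ)/def2-SVP gives a barrier, counted from the separated molecules, that is 4.0 kcal/mol higher, in electronic energy in the gas phase.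

What are the barriers behind those shifts? In the order already taken, with the geometry's own level at the head, one set of structures, the saddle point and the minima on both sides as optimised at B3LYP-D3(BJ)/def2-SVP, gives a barrier in electronic energy above the separated molecules in the gas phase of 29.2 kcal/mol at B3LYP-D3(BJ)/def2-SVP, 30.5 kcal/mol at M06-2X/6-31G(d), 29.2 kcal/mol at PBE0-D3(BJ)/def2-TZVP and 33.2 kcal/mol at ωB97M-V/def2-TZVP.

Now the reaction energies, in the same order of levels. The geometry's own level gives a -52.0 kcal/mol reaction energy at B3LYP-D3(BJ)/def2-SVP in the gas phase, in electronic energy, between the separate, relaxed molecules of the two sides. Beside it stands a -50.4 kcal/mol reaction energy at M06-2X/6-31G(d)//B3LYP-D3(BJ)/def2-SVP in the gas phase, in electronic energy, between the separate, relaxed molecules of the two sides. Then comes a -51.3 kcal/mol reaction energy at PBE0-D3(BJ)/def2-TZVP//B3LYP-D3(BJ)/def2-SVP in the gas phase, in electronic energy, between the separate, relaxed molecules of the two sides. The series ends with a -48.1 kcal/mol reaction energy at ωB97M-V/def2-TZVP//B3LYP-D3(BJ)/def2-SVP in the gas phase, in electronic energy, between the separate, relaxed molecules of the two sides.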